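Student: When the azide adds to the alkene here, where on the path does the top of the barrier lie, and how do the two new bonds stand on the way there?

Tutor: Start with what the drawings show. One partner is `Clc1ccc([N:8]=[N+:2]=[N-:5])cc1`. Its azide chain runs from N8 through N2 to N5. N8 is the nitrogen attached to the benzene ring, and that ring carries a chlorine opposite to the azide. N2 in the middle is drawn with a positive formal charge, and the terminal N5 with a negative one. The other partner is `C[C:1](C)=[CH2:3]`. Its double bond joins C1, which bears two methyl groups, to C3, a plain methylene end.

Now look at the product, `C[C:1]1(C)[N:8](c2ccc(Cl)cc2)[N:2]=[N:5][CH2:3]1`. It contains a ring of five atoms, made of C1, N8, N2, N5 and C3. Two bonds are new. N8-C1 forms between the aryl-bearing nitrogen and the carbon with the two methyl groups. N5-C3 forms between the terminal nitrogen and the methylene carbon. C1-C3 and N8-N2 each drop to a single bond, and the formal charges on N2 and N5 are gone in the product as drawn. At the saddle point the reacting atoms form a ring of five atoms.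

That leaves your questions open. Where does the transition state lie? How long are the two forming bonds as the path goes on? How high is the climb?

Two conventions are needed to read the path. On the energies: unless something else is named, an energy here is an electronic energy at B3LYP-D3(BJ)/def2-SVP in the gas phase, and a barrier is counted from the complex of the two partners. On the bonds: the bond orders are of Wiberg's kind, in the IAO basis.

Walk from the reactant end and watch the two gaps, from N8 to C1 and from N5 to C3. In the calculation, 23% into the stretch of the path in which the bonds change, the electronic energy at B3LYP-D3(BJ)/def2-SVP in the gas phase stands at 17.8 kcal/mol above the complex of the two partners; N8-C1 is 2.41 Å long (bond order 0.13), N5-C3 is 2.28 Å long (0.20).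

Next comes the position of the top. On this path, the transition state lies at 40% of the stretch of the path in which the bonds change, and judged by how far the bond changes have come, the transition state is early. As to the shape of the profile, the path has a single stage.

Go on past the saddle point and look at the same two contacts again. There, 50% into the stretch of the path in which the bonds change, the electronic energy at B3LYP-D3(BJ)/def2-SVP in the gas phase stands at 19.2 kcal/mol above the complex of the two partners; N8-C1 is 2.17 Å long (bond order 0.36), N5-C3 is 1.95 Å long (0.55).

You asked how each bond stands in its own change. For the bond at the substituted carbon, N8-C1 reaches half of its change at 60% of the stretch of the path in which the bonds change. For the bond at the methylene end, N5-C3 reaches half of its change at 47% of that stretch.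

What remains is the height of the climb. The path itself has a 20.2 kcal/mol barrier in electronic energy above the complex of the two partners at B3LYP-D3(BJ)/def2-SVP in the gas phase. A second treatment of the energy on the same geometries yields a 25.4 kcal/mol barrier in electronic energy above the complex of the two partners at ωB97M-V/def2-TZVP//B3LYP-D3(BJ)/def2-SVP in the gas phase.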